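`CC(C)[O:9][C:1]1(CC(F)(F)F)[N:6]=[N:7]1`

Start with C1, and you will see that everything in this molecule hangs on it. C1 carries the isopropoxy group through O9 and a methylene that leads on to a trifluoromethyl group. It also belongs to a ring of three atoms, closed by N6 and N7, and those two nitrogens share a double bond. Here is the step as drawn: `CC(C)[O:9][C:1]1(CC(F)(F)F)[N:6]=[N:7]1>>CC(C)[O:9][C:1]CC(F)(F)F.[N:6]#[N:7]`. As drawn, from left to right, this step is a loss of dinitrogen from a diazirine to a carbene.

What do you read off that drawing? C1-N6 and C1-N7 both break, N6 and N7 leave as dinitrogen, and O9 stays on C1. So two questions are open. How high is the barrier to this step, and what is the energy balance between its two sides? There is a third question for you as well: how far do those numbers differ from one level to the next?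

The saddle point and the minima on both sides were optimised at B3LYP-D3(BJ)/def2-SVP, and every other level here is a single point on those structures. The level is B3LYP-D3(BJ)/def2-SVP in the gas phase, the energies are given in electronic energy and a barrier is counted from the reactant at its lowest located minimum, unless something else is named. For the step itself, the calculation finds a barrier of 28.0 kcal/mol in electronic energy above the reactant at its lowest located minimum at B3LYP-D3(BJ)/def2-SVP in the gas phase. The balance of the two sides comes to a reaction energy of 6.6 kcal/mol in electronic energy between the separate, relaxed molecules of the two sides at B3LYP-D3(BJ)/def2-SVP in the gas phase.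

Now strip off the dispersion term. What do you get? The same structures carry a barrier of 28.2 kcal/mol in electronic energy above the reactant at its lowest located minimum at B3LYP/def2-SVP//B3LYP-D3(BJ)/def2-SVP in the gas phase. Beside it stands a reaction energy of 3.1 kcal/mol in electronic energy between the separate, relaxed molecules of the two sides at B3LYP/def2-SVP//B3LYP-D3(BJ)/def2-SVP in the gas phase. At B3LYP-D3(BJ)/def2-SVP, in electronic energy, the D3(BJ) dispersion term moves the barrier, counted from the reactant at its lowest located minimum, by 0.2 kcal/mol: the two values count as about the same.

Next, put the dispersion term back and change the basis set, to B3LYP-D3(BJ)/def2-TZVP. What is the barrier now? You read a barrier of 23.8 kcal/mol in electronic energy above the reactant at its lowest located minimum at B3LYP-D3(BJ)/def2-TZVP//B3LYP-D3(BJ)/def2-SVP in the gas phase. For the two sides there is a reaction energy of -2.0 kcal/mol in electronic energy between the separate, relaxed molecules of the two sides at B3LYP-D3(BJ)/def2-TZVP//B3LYP-D3(BJ)/def2-SVP in the gas phase. Set against B3LYP-D3(BJ)/def2-SVP, B3LYP-D3(BJ)/def2-TZVP//B3LYP-D3(BJ)/def2-SVP lowers the barrier, counted from the reactant at its lowest located minimum, by 4.2 kcal/mol; both barriers are in electronic energy in the gas phase.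

One name remains, with another functional on that basis set: M06-2X/def2-TZVP. How high is the barrier there? This single point yields a barrier of 32.5 kcal/mol in electronic energy above the reactant at its lowest located minimum at M06-2X/def2-TZVP//B3LYP-D3(BJ)/def2-SVP in the gas phase. Its balance of the two sides is a reaction energy of 2.7 kcal/mol in electronic energy between the separate, relaxed molecules of the two sides at M06-2X/def2-TZVP//B3LYP-D3(BJ)/def2-SVP in the gas phase. Set against B3LYP-D3(BJ)/def2-SVP, M06-2X/def2-TZVP//B3LYP-D3(BJ)/def2-SVP raises the barrier, counted from the reactant at its lowest located minimum, by 4.5 kcal/mol; both barriers are in electronic energy in the gas phase.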